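`CCC(=O)c1cc[c:9](-[c:5]2[n:6][o:4][c:1](=O)[o:7]2)o1`

What bonds change when this furan-bearing ring gives up carbon dioxide, and how high is the way over?

Let us begin with what the drawing shows. A furan ring carries an ethyl ketone group at one carbon next to its oxygen and a five-membered ring at the other such carbon. That other carbon is C9, and the furan oxygen sits right beside it. C9 is bonded to C5, whose ring neighbours are N6 and O7. O4 links N6 to C1, and C1 bears a carbonyl oxygen and a bond to O7. Here is the step: `CCC(=O)c1cc[c:9](-[c:5]2[n:6][o:4][c:1](=O)[o:7]2)o1>>CCC(=O)c1cc[c:9]([N:6]=[C:5]=[O:7])o1.O=[C:1]=[O:4]`. As drawn, from left to right, this step is a loss of carbon dioxide from a dioxazolone to an isocyanate (the Lossen type).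

Compare the two sides. C9-N6 forms, while C9-C5, N6-O4 and C1-O7 break. C5-O7 rises to a double bond in the isocyanate, and O4-C1 rises to a double bond in carbon dioxide.

One would expect the weak N6-O4 bond to act as the trigger. The forecaster reasoned that the oxygen of the furan could feed electron density toward C9 during the shift. It expected C9-N6 to start forming while C9-C5 stayed largely intact. It expected two stages, with a transition state dominated by N6-O4 stretching and a second phase in which C1-O7 and C9-C5 would break. That transition state should lie roughly midway. The forecaster argued that a nitrogen-oxygen bond and a ring would have to break before the driving force of carbon dioxide formation could be felt, and that the furyl group would lower the barrier.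

Now let us walk the path. Energies are given in electronic energy at B3LYP-D3(BJ)/def2-SVP in the gas phase and a barrier is counted from the minimum at the reactant end of the path, unless something else is named. For the bonds, the bond orders are of Wiberg's kind, in the IAO basis. Keep your eye on C9, N6 and O4: the point at 3% of the stretch of the path in which the bonds change has an electronic energy at B3LYP-D3(BJ)/def2-SVP in the gas phase of 11.9 kcal/mol above the minimum at the reactant end of the path, with 2.36 Å for C9-N6 (bond order 0.02), 1.49 Å for C9-C5 (1.00), 1.46 Å for N6-O4 (0.95), 1.54 Å for C1-O7 (0.81).

Where does the transition state lie? The transition state lies at 34% of the stretch of the path in which the bonds change. The blind forecast that the transition state would be central holds: judged by how far the bond changes have come at the transition state, 44% on average (under 40% early, over 60% late), the transition state is central; the per cent of the stretch says where it lies on the way, which is another measure. That saddle point carries a barrier of 43.2 kcal/mol in electronic energy above the minimum at the reactant end of the path at ωB97M-V/def2-TZVP//B3LYP-D3(BJ)/def2-SVP in the gas phase. On the path's own energies it carries a barrier of 40.2 kcal/mol in electronic energy above the minimum at the reactant end of the path at B3LYP-D3(BJ)/def2-SVP in the gas phase. The blind forecast of 31.0 kcal/mol for the barrier in electronic energy above the minimum at the reactant end of the path at B3LYP-D3(BJ)/def2-SVP in the gas phase turned out 9.2 kcal/mol too low.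

Do the bonds change together or one after the other? Along the path C9-N6 lags behind N6-O4, and along the path C9-C5 lags behind C1-O7. For the two bonds at C9, the blind forecast that C9-N6 would change before C9-C5 along the path stays open: the calculation does not settle it. Now the shape of the path: the forecast that the path would run in two stages does not hold: along the path the bonds change in one stage.

Read C9-N6 and C9-C5 once more: the point at 98% of the stretch of the path in which the bonds change has an electronic energy at B3LYP-D3(BJ)/def2-SVP in the gas phase of 18.8 kcal/mol below the minimum at the reactant end of the path, with 1.41 Å for C9-N6 (bond order 0.97), 2.00 Å for C9-C5 (0.10), 2.69 Å for N6-O4 (0.00), 2.57 Å for C1-O7 (0.01). From the point at 98% of that stretch the energy has 30.6 kcal/mol yet to fall to the minimum at the product end of the path. For the whole step, the calculation finds a reaction energy of -49.4 kcal/mol in electronic energy between the minima at the two ends of the path at B3LYP-D3(BJ)/def2-SVP in the gas phase.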